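Question: how does the four-membered ring of `O=[C:3]1[C:7](O)=[C:5](O)[CH:9]1O` open to `O=[C:3]=[C:7](O)/[C:5](O)=[CH:9]/O`, where along the path does the transition state lie, and how high is the barrier?

Start with what the drawing shows. The reactant is a ring of four carbon atoms: C3, C7, C5 and C9. C3 carries the carbonyl oxygen. C7 and C5 are joined by a double bond, and each bears a hydroxyl group. C9 carries a hydrogen and a third hydroxyl group, and it is tied by single bonds to both C3 and C5. In the product the ring is gone. C9-C3 breaks. C9-C5 rises to a double bond, C5-C7 drops to a single bond, and C7-C3 rises to a double bond, so that C3 ends up doubly bonded to its oxygen and to C7 alike. The four reacting atoms are the ring itself.

What would one expect from these structures alone? The forecaster reasoned that the stretching of the ring bond and the shift of the double bonds should go hand in hand. It saw no need for an intermediate or a proton shift, so it expected a smooth passage over a single transition state. For the barrier, the forecaster argued that the opening of the small ring should make the cleavage easier than that of an ordinary single bond. The forecaster thought that the hydroxyl group on C9 would help further by feeding its lone pair toward the breaking bond. The forecaster judged the product to be poorly stabilised, so the barrier was expected to stay clear of collapse. The forecaster assumed an energy balance close to even, and it therefore expected the transition state to sit in the middle of the path.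

Now follow the path from the ring to the open chain. Two conventions come at this point: the level is B3LYP-D3(BJ)/def2-SVP in the gas phase and the energies are given in electronic energy, unless something else is named; a barrier is counted from the minimum at the reactant end of the path; by bond order is meant the Wiberg bond order in the IAO basis.

The thing to watch is the bond between C9 and the carbonyl carbon. On the way up, 25% into the stretch of the path in which the bonds change, the electronic energy at B3LYP-D3(BJ)/def2-SVP in the gas phase stands at 13.7 kcal/mol above the minimum at the reactant end of the path; C9-C3 is 1.77 Å long (bond order 0.74).

Next comes the top of the profile. The calculation places there a barrier in electronic energy above the minimum at the reactant end of the path at B3LYP-D3(BJ)/def2-SVP in the gas phase that comes to 23.8 kcal/mol. Single-point energies on the same geometries yield a barrier in electronic energy above the minimum at the reactant end of the path at ωB97M-V/def2-TZVP//B3LYP-D3(BJ)/def2-SVP in the gas phase that comes to 29.3 kcal/mol. On the height of the climb, the blind forecast of 26.0 kcal/mol for the barrier in electronic energy above the minimum at the reactant end of the path at B3LYP-D3(BJ)/def2-SVP in the gas phase lies 2.2 kcal/mol over the calculated value.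

Where along the bond changes does this summit stand? The transition state lies at 58% of the stretch of the path in which the bonds change. As to its position, the blind forecast that the transition state would be central does not hold: judged by how far the bond changes have come, the transition state is late.

Beyond the summit, look at what remains between C9 and C3 at the end of the stretch: 100% into the stretch of the path in which the bonds change, the electronic energy at B3LYP-D3(BJ)/def2-SVP in the gas phase stands at 16.3 kcal/mol above the minimum at the reactant end of the path; C9-C3 is 2.63 Å long (bond order 0.10).

The blind forecast that the path would run in one stage holds: along the path the bonds change in one stage.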